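How high is the barrier of the step `C[C:5](C)=[CH:2]C(F)(F)F.C1CC1[C:8](=[O:7])[O:6][OH:3]>>C[C:5]1(C)[C@@H:2](C(F)(F)F)[O:3]1.C1CC1[C:8]([OH:7])=[O:6]`, and what does one number for it leave open?

Three bonds form: C5-O3 and C2-O3, which place O3 between the two alkene carbons, and H3-O7. Two bonds break: O3-H3 and O3-O6. C5-C2 drops to a single bond. In the acid part, O6-C8 rises to a double bond and C8-O7 drops to a single bond. As drawn, from left to right, this step is an epoxidation of an alkene by a peracid (the Prilezhaev reaction).

The step runs over one saddle point, and its height can be quoted in several ways. Which kind of energy is quoted? From which starting point is it counted? How far apart do the answers lie?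

Start from the bare electronic energy. Unless something else is named, an energy here is an electronic energy at ωB97M-V/def2-TZVP on geometries from B3LYP-D3(BJ)/def2-SVP in the gas phase, and a barrier is counted from the separated molecules. The calculation finds for this step a barrier of 25.4 kcal/mol above the separated molecules, in electronic energy at ωB97M-V/def2-TZVP//B3LYP-D3(BJ)/def2-SVP in the gas phase.

Zero-point energy is the vibrational energy that a molecule retains even in its lowest vibrational state. With that term in place the step has a barrier of 25.0 kcal/mol above the separated molecules, in electronic energy with zero-point energy at ωB97M-V/def2-TZVP//B3LYP-D3(BJ)/def2-SVP in the gas phase. Going from electronic energy to electronic energy with zero-point energy at B3LYP-D3(BJ)/def2-SVP in the gas phase moves the barrier, counted from the separated molecules, by 0.4 kcal/mol, which counts as about the same.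

Enthalpy is the next kind of energy. The step then has a barrier of 25.1 kcal/mol above the separated molecules, in enthalpy at ωB97M-V/def2-TZVP//B3LYP-D3(BJ)/def2-SVP in the gas phase. Going from electronic energy to enthalpy at B3LYP-D3(BJ)/def2-SVP in the gas phase moves the barrier, counted from the separated molecules, by 0.3 kcal/mol, which counts as about the same.

Free energy comes next, with the low modes and the standard state still to choose. Here the step has a barrier of 36.1 kcal/mol above the separated molecules, in free energy (harmonic, 1 atm) at ωB97M-V/def2-TZVP//B3LYP-D3(BJ)/def2-SVP in the gas phase. Going from electronic energy to free energy (harmonic, 1 atm) at B3LYP-D3(BJ)/def2-SVP in the gas phase raises the barrier, counted from the separated molecules, by 10.7 kcal/mol.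

The treatment of the low modes is the next choice. With it the step has a barrier of 37.9 kcal/mol above the separated molecules, in free energy (low modes after Grimme, 1 atm) at ωB97M-V/def2-TZVP//B3LYP-D3(BJ)/def2-SVP in the gas phase. Going from electronic energy to free energy (low modes after Grimme, 1 atm) at B3LYP-D3(BJ)/def2-SVP in the gas phase raises the barrier, counted from the separated molecules, by 12.5 kcal/mol.

The standard state is the last choice. For the harmonic treatment the step has a barrier of 34.2 kcal/mol above the separated molecules, in free energy (harmonic, 1 M) at ωB97M-V/def2-TZVP//B3LYP-D3(BJ)/def2-SVP in the gas phase. For the treatment of the low modes the step has a barrier of 36.0 kcal/mol above the separated molecules, in free energy (low modes after Grimme, 1 M) at ωB97M-V/def2-TZVP//B3LYP-D3(BJ)/def2-SVP in the gas phase.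

From where is the count made? So far every barrier has stood above the separated molecules. The two molecules also form a complex, and that complex serves as the second starting point. From there the calculation puts the step at a barrier of 31.0 kcal/mol above the complex of the two partners, in electronic energy at ωB97M-V/def2-TZVP//B3LYP-D3(BJ)/def2-SVP in the gas phase. Beside it stands a barrier of 30.3 kcal/mol above the complex of the two partners, in free energy (harmonic, 1 atm) at ωB97M-V/def2-TZVP//B3LYP-D3(BJ)/def2-SVP in the gas phase.

How far apart do the two starting points lie? Counted from the complex of the two partners the barrier in electronic energy at B3LYP-D3(BJ)/def2-SVP in the gas phase is 9.0 kcal/mol higher than counted from the separated molecules. One caution: in a basis of this size each partner borrows the other's basis functions once the two are close, which lowers the complex and the transition state by a few kcal/mol against the separated molecules (basis-set superposition).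

Where does the step lead? It ends in `CC1(C)O[C@@H]1C(F)(F)F` and `O=C(O)C1CC1`. The path has a reaction energy between the minima at the two ends of the path, in electronic energy at B3LYP-D3(BJ)/def2-SVP in the gas phase that comes to -51.8 kcal/mol. The same path has a reaction energy between the minima at the two ends of the path, in electronic energy at ωB97M-V/def2-TZVP//B3LYP-D3(BJ)/def2-SVP in the gas phase that comes to -52.4 kcal/mol.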